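A: Here is the step as drawn: `O=c1n(Cc2ccccc2)nccc1/[CH:6]=[CH:3]/C(=O)c1ccccc1.[cH:7]1o[cH:4][cH:9][cH:8]1>>[C@@H:4]12O[C@H:7]([C@@H:3](C(c3ccccc3)=O)[C@@H:6]2c2c(n(ncc2)Cc2ccccc2)=O)[CH:8]=[CH:9]1`. C3 carries the benzoyl group. C6 carries a ring with two adjacent nitrogens, a benzyl group on one of them and a carbonyl next to the carbon bonded to C6. C4 and C7 are the furan carbons bonded to the ring oxygen, and C9 and C8 lie between them.

B: Which bonds have to change?

A: C6-C4 and C3-C7 form. C3-C6 becomes single, C4-C9 and C8-C7 drop to single bonds, and C9-C8 becomes double. In kind, the step is a Diels-Alder reaction.

B: What would one expect from the structures?

A: The forecaster was given the structures, the bonds that change, the method and the questions, and no number. The forecaster reasoned that the furan must give up some ring stabilisation, which would raise the barrier. It judged the furan a rather poor diene. The forecaster expected the benzoyl group to activate the alkene, and it thought that substitution at both alkene carbons would offset part of this gain.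

B: And the geometry?

A: The forecaster reasoned that the benzoyl carbonyl would polarise the alkene and make C6 the most electrophilic site. It expected C4 to attack C6 first, so C6-C4 should be the shorter bond at the saddle point, with C3-C7 clearly longer.

B: How long are the two forming bonds in the calculation?

A: The optimised structure has 2.07 Å for C6-C4 and 2.12 Å for C3-C7 at the saddle. The guess of 2.05 Å for C6-C4 ended up 0.02 Å too short. For the bond at C7, the guess of 2.40 Å for C3-C7 lay 0.28 Å too long.

B: What of the other bonds that change?

A: The charges and the Wiberg bond orders are those of GFN2-xTB. The saddle point has C6-C4 with a bond order of 0.38 in the transition structure and C3-C7 with a bond order of 0.35. The alkene carbons show C3-C6 with a bond order of 1.36. The furan ring shows C4-C9 with a bond order of 1.29, C9-C8 with a bond order of 1.57 and C8-C7 with a bond order of 1.29.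

B: Which partner gives up charge?

A: The furan has given up electron density at the saddle point, and the substrate has taken up electron density at the transition state.

B: How high is the step?

A: Both geometries and energies rest on the neural network potential OrbMol v2. The potential approximates ωB97M-V/def2-TZVPD. A small network taught on like steps at the potential's target DFT level corrected geometries and energies alike. The zero is the separate molecules, with gas-phase electronic energy. The calculation finds a barrier that comes to 19.7 kcal/mol. The blind forecast of 17.0 kcal/mol for the barrier was 2.7 kcal/mol too low. The barrier is that of one starting conformer.

B: And the two sides compared?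

A: Between reactants and product, the computation returns an energy change of -8.2 kcal/mol, between the separated, relaxed molecules of the two sides. The carbonyl group on the alkene lies under the diene (endo), and the other approach is not told here.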